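`c1cc([C:2](=[CH2:5])/[CH:6]=[CH:9]\[CH:4]=[CH:3]/[CH3:10])co1`

The bond that has to be made is H10-C5 and the bond that has to be broken is H10-C10, in the reaction `c1cc([C:2](=[CH2:5])/[CH:6]=[CH:9]\[CH:4]=[CH:3]/[CH3:10])co1>>c1cc(/[C:2]([CH3:5])=[CH:6]/[CH:9]=[CH:4]\[CH:3]=[CH2:10])co1`. As drawn, from left to right, this step is a [1,7]-sigmatropic hydrogen shift. H10 starts on C10, the methyl carbon at one end of the chain, and has to arrive on C5, the methylene carbon at the other end. Between these two carbons lie C3, C4, C9, C6 and C2, read from C10, and C2 also carries the five-membered oxygen ring, whose bonds are drawn alike on both sides. H10 is the one atom that changes its partner. On the reactant side C5 carries two hydrogens and C10 three, the former H10 among them; on the product side C5 carries three, the former H10 among them, and C10 two.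

The drawing moves the double bonds along the chain as well: C10-C3, C4-C9 and C6-C2 each rises to a double bond, and C3-C4, C9-C6 and C2-C5 each drops to a single bond. As drawn, C5 becomes a methyl carbon and C10 a methylene end, so the two ends of the chain trade roles. Without the labels, the two sides are `C=C(/C=C\C=C/C)c1ccoc1` and `C=C/C=C\C=C(/C)c1ccoc1`.

What the drawing leaves open is the energy of the shift and the position of its transition state on the path. The level is B3LYP-D3(BJ)/def2-SVP in the gas phase and the energies are given in electronic energy, unless something else is named; a barrier is counted from the minimum at the reactant end of the path. The bond orders are of Wiberg's kind, in the IAO basis.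

The path is told from the reactant end, and the atoms to watch are H10, C5 and C10. At 1% of the stretch of the path in which the bonds change the electronic energy at B3LYP-D3(BJ)/def2-SVP in the gas phase is 3.8 kcal/mol above the minimum at the reactant end of the path, with H10-C5 at 2.01 Å (bond order 0.05), H10-C10 at 1.11 Å (0.89). The path has a single stage. Where does the transition state lie? The transition state comes at 50% of the stretch of the path in which the bonds change. What are the distances and bond orders of H10-C5 and H10-C10 at that point? At 50% of the stretch of the path in which the bonds change the electronic energy at B3LYP-D3(BJ)/def2-SVP in the gas phase is 15.8 kcal/mol above the minimum at the reactant end of the path, with H10-C5 at 1.37 Å (bond order 0.45), H10-C10 at 1.37 Å (0.46). At 50% of that stretch the path is not yet at its end: the energy there lies 15.2 kcal/mol above the minimum at the product end of the path. The calculation finds a reaction energy of 0.6 kcal/mol in electronic energy between the minima at the two ends of the path at B3LYP-D3(BJ)/def2-SVP in the gas phase.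

How high is the barrier? The climb comes out as a barrier of 15.8 kcal/mol in electronic energy above the minimum at the reactant end of the path at B3LYP-D3(BJ)/def2-SVP in the gas phase. Beside it stands a barrier of 24.0 kcal/mol in electronic energy above the minimum at the reactant end of the path at ωB97M-V/def2-TZVP//B3LYP-D3(BJ)/def2-SVP in the gas phase. How far have the bond changes come at the transition state? Judged by how far the bond changes have come at the transition state, 50% on average (under 40% early, over 60% late), the transition state is central; the per cent of the stretch says where it lies on the way, which is another measure.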